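Two molecules meet in `COC(=O)[C:4](C#N)=[N+:9]=[N-:7].COC(=O)[CH:2]=[CH2:5]>>COC(=O)[C@@:4]1(C#N)[N:9]=[N:7][CH2:5][C@@H:2]1C(=O)OC`. One is a diazo compound whose diazo carbon also carries a cyano group and a methyl ester group; the other is methyl acrylate, an alkene with a methyl ester group at one end and a methylene group at the other. The product is a five-membered ring with a nitrogen-nitrogen double bond. Two bonds form: C4-C2 and N7-C5.

For the diazo compound and the acrylate, where the path begins, the two partners lie side by side in one complex.

Bond by bond, the Wiberg order (IAO basis, at B3LYP-D3(BJ)/def2-SVP) at the reactant end of the path, then at the transition state, then at the product end: C4-C2 0.00, 0.32, 0.95; N7-C5 0.00, 0.47, 1.00; C4-N9 1.26, 1.16, 0.89; C2-C5 1.92, 1.44, 0.98; N9-N7 2.50, 2.25, 2.00.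

Over the bonds that form or break (C4-C2 and N7-C5), and not over those that only change their order, the synchronicity at the transition state comes to 0.83; at 1 all of them would have gone through the same share of their change in bond order.

Atom by atom, the IAO charge, at B3LYP-D3(BJ)/def2-SVP, in e at the reactant end of the path, the transition state, the product end: C4 -0.15, -0.06, 0.01; N9 0.28, 0.10, -0.10; N7 0.01, -0.01, -0.06; C2 -0.19, -0.18, -0.18; C5 -0.23, -0.25, -0.18.

N9 is the inner nitrogen of the diazo group, drawn with a positive formal charge in the starting compound and with none in the ring. In the calculation, the largest shift toward negative charge among the labelled atoms on the way to the transition state is N9's: 0.18 e.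

Of the whole shift in charge on the labelled atoms about half lies before the transition state.

With the diazo compound as one partner and the acrylate as the other, neither partner's net charge reaches 0.05 e at the transition state.

N9 sits between the diazo carbon C4 and the terminal nitrogen N7, and two of the changing bonds end at it.

The Wiberg orders of an atom's own changing bonds, summed at the reactant end of the path, then at the transition state, then at the product end: N9 (C4-N9 and N9-N7): 3.76, 3.41, 2.89, with a value at the transition state that is neither its lowest nor its highest by as much as 0.10.

The ring of five reacting atoms closes over a barrier in electronic energy above the separated molecules at ωB97M-V/def2-TZVP//B3LYP-D3(BJ)/def2-SVP in the gas phase that comes to 18.1 kcal/mol.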